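Let us put the reaction on the board as drawn for the chlorinated member: `C[C:2]([C-:3](C#N)[N+:1](c1ccccc1Cl)=[CH2:9])=[O:7]>>C[C:2]1=[C:3](C#N)[N:1](c2ccccc2Cl)[CH2:9][O:7]1`. On the left, N1 carries a double bond to the methylene carbon C9 and a single bond to C3. C3 bears the cyano group and C2, the carbonyl carbon with its methyl group and its oxygen O7. N1 also carries an aryl ring, and that ring is our one change. Here it is 2-chlorophenyl, with the chlorine on the ring carbon next to the one bound to N1. The partner, `C=[N+](c1ccncc1)[C-](C#N)C(C)=O`, has 4-pyridyl in that position, with the ring nitrogen opposite the point of attachment. Everything else on the two drawings is identical.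

Now the bonds. C9-O7 forms, and that new bond closes a ring. C2-O7 drops to a single bond, C3-C2 rises to a double bond, and N1-C9 drops to a single bond. The product, `C[C:2]1=[C:3](C#N)[N:1](c2ccccc2Cl)[CH2:9][O:7]1`, holds a five-membered ring. The varied group therefore stands on N1, directly next to C9, the atom that gains the new bond to oxygen.

So what does swapping the ring on N1 do to the barrier, and in which direction? And what happens at the new bond?

For the energies, unless the sentence names something else, read every energy as electronic energy at ωB97M-V/def2-TZVP on geometries from B3LYP-D3(BJ)/def2-SVP in the gas phase and every barrier as measured from the minimum at the reactant end of the path. In the calculation, from the 2-chlorophenyl member to the 4-pyridyl member the barrier in electronic energy above the minimum at the reactant end of the path at ωB97M-V/def2-TZVP//B3LYP-D3(BJ)/def2-SVP in the gas phase goes down by 1.7 kcal/mol, from 5.7 kcal/mol to 4.0 kcal/mol.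

Next we look at each saddle point, beginning with the bond under construction at C9. How long is it in the two optimised structures? C9-O7 at the transition state of the 2-chlorophenyl member, 2.12 Å, and that bond at the transition state of the 4-pyridyl member, 2.13 Å, are about the same.

Where does each saddle point sit along the path? As a convention for any talk of bond progress, the bond orders are of Wiberg's kind, in the IAO basis, at B3LYP-D3(BJ)/def2-SVP. On position, the transition state is early in both members.

And where does the step end? The reaction energy in electronic energy between the minima at the two ends of the path at ωB97M-V/def2-TZVP//B3LYP-D3(BJ)/def2-SVP in the gas phase for the 2-chlorophenyl member, -14.6 kcal/mol, and that for the 4-pyridyl member, -15.1 kcal/mol, are about the same.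

One last look at the barriers. Our chlorinated reactant shows a 7.1 kcal/mol barrier in electronic energy above the minimum at the reactant end of the path at B3LYP-D3(BJ)/def2-SVP in the gas phase for the 2-chlorophenyl member. Its partner shows a 5.1 kcal/mol barrier in electronic energy above the minimum at the reactant end of the path at B3LYP-D3(BJ)/def2-SVP in the gas phase for the 4-pyridyl member.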